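`NO[C:1](N)([OH:4])[CH2:7]O`

You start with a ring of four atoms, C1, O4, H4 and C7, the reacting atoms at the saddle point of this step, and with the reaction as drawn: `NO[C:1](N)([OH:4])[CH2:7]O>>O[CH3:7].NO[C:1](N)=[O:4]`. Sorted by what happens to the bonds, this step stands with steps that start from one molecule, from two public data sets, recomputed at one level, in which likewise a carbon-hydrogen bond forms, a carbon-carbon bond breaks, a hydrogen-oxygen bond breaks and a carbon-oxygen single bond becomes a double bond. Membership goes by the changing bonds and by which of them share an atom, not by what else the molecule bears; the largest member has 10 non-hydrogen atoms.

What do you have in the reactant? One molecule with a saturated carbon, C1, that bears four groups: an amino group, an aminooxy group bound through its oxygen, the hydroxy oxygen O4 with its hydrogen H4, and the carbon C7. And what does C7 bear? Two hydrogens and a hydroxy group, besides its link to C1. That link is the one carbon-carbon bond in the molecule.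

Which bonds change? C7-C1 breaks, and the molecule comes apart into two. H4-O4 breaks as well, and C7-H4 forms. C1-O4 rises to a double bond. What do you have at the end? You have two molecules. One is methanol, `[CH3:7]O`, whose carbon C7 now bears the former H4 as its third hydrogen. The other is `NO[C:1](N)=[O:4]`, a carbamate, in which C1 carries the new carbonyl oxygen O4 beside its amino and aminooxy groups.

In this class one molecule passes through the saddle point; its barriers here are measured from the minimum at the reactant end of the path, at B3LYP-D3(BJ)/def2-SVP, gas phase, on that level's own geometries and harmonic frequencies. No vibration is ever at rest; what all of them keep at absolute zero is the zero-point energy, and its change enters the barrier. The electronic barrier of this step, 64.3 kcal/mol, becomes 59.3 kcal/mol with zero-point energy: the correction amounts to -5.0 kcal/mol. In the 191 steps counted for this class the median correction is -4.9 kcal/mol, four in five from -5.7 kcal/mol to -3.9 kcal/mol; this step's correction lies inside that range. An estimate for a further step of the class: its electronic barrier with 4.9 kcal/mol taken off, give or take 1.0 kcal/mol; at least four counted steps in five bear that out. What the median correction gives here, 59.4 kcal/mol, misses the computed 59.3 kcal/mol by 0.1 kcal/mol: inside the margin.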